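Both reactants are drawn as five-membered rings with one ketone carbonyl: the formyl member `C[C@H:8]1[CH:2]=[C:3](C=O)[CH2:7][C:5]1=[O:1]` and the chloro member `C[C@@H:8]1[CH:2]=[C:3](Cl)[CH2:7][C:5]1=[O:1]`. In each, the carbonyl carbon C5 is bonded to C8, which carries a methyl group, and to the methylene carbon C7. C2 and C3 share the ring double bond, and C3 is bonded to C7. The single difference is the group on C3: formyl in one member, chloro in the other. In the reaction C8-C5 breaks and C7-C5 breaks. C5 leaves with O1 as carbon monoxide, and the remaining four ring atoms open into a diene. C8-C2 rises to a double bond. C3-C7 rises to a double bond. C2-C3 drops to a single bond, and C5-O1 rises to a triple bond. The varied group thus stands on an atom that keeps all its bond partners, directly next to C7, which loses its bond to C5.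

The forecaster reasoned that a formyl group would conjugate with the growing C3-C7 double bond and with the whole diene. It expected the transition state to taste part of that gain. To the forecaster a chloro group would interact only weakly with the forming diene. The forecaster judged the difference between the members to be electronic. The forecaster expected the formyl member to have the lower barrier and guessed a definite gap between the two. The level is ωB97M-V/def2-TZVP//B3LYP-D3(BJ)/def2-SVP in the gas phase and the energies are given in electronic energy, unless something else is named; a barrier is counted from the reactant at its lowest located minimum. The blind forecast that the formyl member would have the lower barrier holds: the barrier in electronic energy above the reactant at its lowest located minimum at ωB97M-V/def2-TZVP//B3LYP-D3(BJ)/def2-SVP in the gas phase for the formyl member, 52.9 kcal/mol, is lower than that for the chloro member, 54.3 kcal/mol. On the size of the gap, the blind forecast of 2.0 kcal/mol for the gap by which the formyl member would lie below the other, both barriers taken in electronic energy above the reactant at its lowest located minimum at ωB97M-V/def2-TZVP//B3LYP-D3(BJ)/def2-SVP in the gas phase, came out 0.6 kcal/mol too large, which counts as a hit. In the calculation, the barrier in electronic energy above the reactant at its lowest located minimum at ωB97M-V/def2-TZVP//B3LYP-D3(BJ)/def2-SVP in the gas phase of the chloro member lies 1.4 kcal/mol above that of the formyl member. For the same two members, the barrier in electronic energy above the reactant at its lowest located minimum at B3LYP-D3(BJ)/def2-SVP in the gas phase for the chloro member, 51.6 kcal/mol, is higher than that for the formyl member, 49.6 kcal/mol.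

The transition states of the two members come next. By bond order is meant the Wiberg bond order in the IAO basis, at B3LYP-D3(BJ)/def2-SVP. The atom beside the varied group is C7, and the bond to ask about is C7-C5. For this bond, the share of its change in bond order that C7-C5 has made at the transition state of the chloro member, 56%, is larger than that at the transition state of the formyl member, 47%. The other breaking bond is C8-C5, at the methyl-bearing carbon: the share of its change in bond order that C8-C5 has made at the transition state of the chloro member, 58%, is smaller than that at the transition state of the formyl member, 71%. Within each member, at the transition state of the formyl member, C8-C5 is further along than C7-C5, while C8-C5 and C7-C5 are about equally far along at the transition state of the chloro member. Taking the two breaking bonds as a pair, the mean share of their change in bond order that the two breaking bonds have made at the transition state of the formyl member, 59%, and that at the transition state of the chloro member, 57%, are about the same. How evenly they change is expressed as a synchronicity: the synchronicity at the transition state of the formyl member, 0.79, is smaller than that at the transition state of the chloro member, 0.98. The transition state is central in both members. The step ends in the separate diene and carbon monoxide, and the reaction energy in electronic energy between the separate, relaxed molecules of the two sides at ωB97M-V/def2-TZVP//B3LYP-D3(BJ)/def2-SVP in the gas phase for the chloro member, 22.4 kcal/mol, is lower than that for the formyl member, 24.5 kcal/mol.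

Does the progress of C8-C5 at the transition state go along with the barrier here? In this pair the lower barrier in electronic energy above the reactant at its lowest located minimum at ωB97M-V/def2-TZVP//B3LYP-D3(BJ)/def2-SVP in the gas phase goes with the larger share of its change in bond order that C8-C5 has made at the transition state.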